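Reading the drawing `CC(C)/[CH:3]=[S+:1]/[O-:8].Fc1cccc([CH:9]=[CH2:5])c1>>CC(C)[C@@H:3]1[S:1][O:8][C@H:9](c2cccc(F)c2)[CH2:5]1`, I look at what each reacting atom carries. C3 has an isopropyl group and one hydrogen, and a double bond joins it to S1. S1 bears a formal plus charge and a single bond to O8, and O8 bears a formal minus charge at the end of the chain. The sulfur-bearing molecule therefore offers a three-atom unit, C3, S1 and O8, with a carbon at one end and an oxygen at the other.

The second molecule is a benzene ring carrying a fluorine and a vinyl group, the two standing meta to each other. C9 is the vinyl carbon attached to the ring, and it holds one hydrogen. C5 is the methylene end of the vinyl group.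

Now the product. C3 is bonded to C5 and O8 is bonded to C9, so the three-atom unit and the two vinyl carbons close into a five-membered ring, running C3, S1, O8, C9, C5 and back to C3. Two bonds form, C3-C5 and O8-C9. C3-S1 drops to a single bond, and so does C5-C9. The product carries no formal charge on S1 or O8. The isopropyl group stays on C3, next to the ring sulfur, and the fluorinated benzene ring stays on C9, next to the ring oxygen. C3 and C9 are both stereocentres, each with one hydrogen, and the methylene carbon C5 stands between them. All of this is one step: at the saddle point the reacting atoms form a ring of five atoms, endo.

How high is the barrier at that saddle point?

No structure was relaxed in a solvent: each number there rests on single points at the gas-phase geometries and is set against the gas phase; energies are electronic, at B3LYP-D3(BJ)/def2-SVP, the barrier counted from the complex of the two partners; 0.5 kcal/mol or less counts as about the same. The calculation gives this step a barrier of 13.9 kcal/mol in the gas phase. Acetonitrile lowers the barrier by 0.8 kcal/mol in the conductor-like model and lowers it by 1.5 kcal/mol in SMD. Toluene lowers the barrier by 0.4 kcal/mol in the conductor-like model and lowers it by 0.9 kcal/mol in SMD: the first counts as about the same as in the gas phase. Between the two solvents in the conductor-like model the barrier differs by 0.4 kcal/mol, which counts as about the same. The charges are IAO charges. The labelled atoms are C3, S1 and O8 of the sulfur-bearing molecule and C5 and C9 of the vinyl group; at them C3-C5 and O8-C9 form, C3-S1 and C5-C9 drop to single bonds, and S1-O8 is drawn as a single bond on both sides. Signs aside, the labelled atoms bear 0.40 e less charge at the transition state than at the reactant end of the path. Of every 100 steps computed alike whose labelled atoms bear over 0.10 e less charge, signs aside, at the transition state, acetonitrile in the conductor-like model lowers the barrier in 31, leaves it about the same in 35 and raises it in 34: this step is one of the 31 with the lower barrier; in SMD acetonitrile lowers this step's barrier. On the same geometries the more reliable ωB97M-V/def2-TZVP gives this step a gas-phase barrier of 22.2 kcal/mol.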